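Question: for the step `CO[C:1](=[CH2:2])[C:7](OC)=[CH2:5].FC(F)C[CH:4]=[O:9]>>CO[C:1]1=[C:7](OC)[CH2:5][O:9][C@H:4](CC(F)F)[CH2:2]1`, how high is the barrier, and how far does that number differ from one level of theory to the next on the same geometries?

Two bonds have to be made: C2-C4, between a methylene end of the diene and the aldehyde carbon, and C5-O9, between the other methylene end and the aldehyde oxygen. As drawn, no bond has to be broken; the remaining changes are changes of bond order. C2-C1 drops to a single bond, C7-C5 drops to a single bond and C4-O9 drops to a single bond, while C1-C7 rises to a double bond. The two methoxy groups stay on C1 and C7, and the difluoroethyl chain stays on C4. The product holds a six-membered ring of C1, C7, C5, O9, C4 and C2.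

As drawn, from left to right, this step is a hetero-Diels-Alder reaction of a diene with a heterodienophile.

The saddle point of this step and the minima on both sides were optimised at B3LYP-D3(BJ)/def2-SVP in gas phase. At the saddle point the reacting atoms form a ring of six atoms, and the shape is endo. Every other level in this answer is a single point on those structures. Two questions are open. What height does the barrier reach at the level of the geometry? What do the other levels give for the same saddle point and for the reaction energy of the step?

Energies are given in electronic energy at B3LYP-D3(BJ)/def2-SVP in the gas phase and a barrier is counted from the separated molecules, unless something else is named. For the optimised saddle point the calculation gives a barrier that comes to 20.8 kcal/mol above the separated molecules, in electronic energy at B3LYP-D3(BJ)/def2-SVP in the gas phase. The full step carries a -22.5 kcal/mol reaction energy between the separate, relaxed molecules of the two sides, in electronic energy at B3LYP-D3(BJ)/def2-SVP in the gas phase.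

The first single point changes the basis set alone and is B3LYP-D3(BJ)/def2-TZVP. For the saddle point it yields a barrier that comes to 23.3 kcal/mol above the separated molecules, in electronic energy at B3LYP-D3(BJ)/def2-TZVP//B3LYP-D3(BJ)/def2-SVP in the gas phase. The full step then carries a -15.8 kcal/mol reaction energy between the separate, relaxed molecules of the two sides, in electronic energy at B3LYP-D3(BJ)/def2-TZVP//B3LYP-D3(BJ)/def2-SVP in the gas phase. With B3LYP-D3(BJ)/def2-SVP as the reference, B3LYP-D3(BJ)/def2-TZVP//B3LYP-D3(BJ)/def2-SVP gives a barrier, counted from the separated molecules, that is 2.5 kcal/mol higher, in electronic energy in the gas phase.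

Next comes another functional with another basis set, M06-2X/6-311+G(d,p). Its single point on the saddle point yields a barrier that comes to 26.0 kcal/mol above the separated molecules, in electronic energy at M06-2X/6-311+G(d,p)//B3LYP-D3(BJ)/def2-SVP in the gas phase. For the whole step there is a -23.5 kcal/mol reaction energy between the separate, relaxed molecules of the two sides, in electronic energy at M06-2X/6-311+G(d,p)//B3LYP-D3(BJ)/def2-SVP in the gas phase. With B3LYP-D3(BJ)/def2-SVP as the reference, M06-2X/6-311+G(d,p)//B3LYP-D3(BJ)/def2-SVP gives a barrier, counted from the separated molecules, that is 5.2 kcal/mol higher, in electronic energy in the gas phase.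

One level remains, again a single point on the same structures. The saddle point here comes out with a barrier that comes to 23.9 kcal/mol above the separated molecules, in electronic energy at ωB97X-D/6-311+G(d,p)//B3LYP-D3(BJ)/def2-SVP in the gas phase. The whole step comes out with a -22.6 kcal/mol reaction energy between the separate, relaxed molecules of the two sides, in electronic energy at ωB97X-D/6-311+G(d,p)//B3LYP-D3(BJ)/def2-SVP in the gas phase. With B3LYP-D3(BJ)/def2-SVP as the reference, ωB97X-D/6-311+G(d,p)//B3LYP-D3(BJ)/def2-SVP gives a barrier, counted from the separated molecules, that is 3.1 kcal/mol higher, in electronic energy in the gas phase.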